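In `COC(=O)[C:1]1=[C:9](c2ccccn2)[N:7](C)[C:5](=[O:4])[C:10]1=[O:2]>>COC(=O)[C:1](/[C:9](c1ccccn1)=[N:7]/C)=[C:10]=[O:2].[C-:5]#[O+:4]`, do N7-C5 and C5-C10 have to break, what has to be made in their place, and how high is the barrier?

The step drawn here, read from left to right, is a loss of carbon monoxide from a pyrrole-2,3-dione to an imidoylketene.

Yes, N7-C5 and C5-C10 are the two bonds that break, and both of them end at C5. The right-hand side shows no bond between atoms that were unconnected on the left; every other change is a change of order between atoms already joined.

The reactant is a five-membered ring of C1, C9, N7, C5 and C10. C1 and C9 share the ring's carbon-carbon double bond. C5 and C10 are neighbouring ring carbons, each carrying a doubly bonded oxygen: O4 on C5 and O2 on C10. N7 stands between C5 and C9 and bears a methyl group. C9 bears a pyridyl ring, attached through the carbon next to the pyridine nitrogen. C1 bears the methyl ester group. C5 has no neighbours beyond N7, C10 and O4, so cutting its two ring bonds opens the ring and releases C5 with O4.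

That small product is carbon monoxide: C5-O4 is drawn as a triple bond, with a formal negative charge on C5 and a formal positive charge on O4. The other product is an open chain. N7-C9 rises to a double bond, which makes an imine carbon of C9. C1-C9 drops to a single bond, and C10-C1 rises to a double bond. C10 now carries two double bonds, to C1 and to O2, and this is the ketene unit.

Counted from the reactant at its lowest located minimum: electronic energies, gas phase, geometries from B3LYP-D3(BJ)/def2-SVP throughout. Between B3LYP-D3(BJ)/def2-SVP and ωB97M-V/def2-TZVP this step's barrier moves by -3.4 kcal/mol: from 46.7 kcal/mol to 43.3 kcal/mol. That move has a median of -2.7 kcal/mol in its class (125 steps computed alike) and runs from -3.6 kcal/mol to -1.7 kcal/mol in eight of ten: this step lies inside that span. Add the class's median to a barrier at B3LYP-D3(BJ)/def2-SVP: in eight of ten or more of these steps the sum lay within 1.0 kcal/mol of the barrier at ωB97M-V/def2-TZVP; on a next step of the class allow for as much. For this step the sum is 44.0 kcal/mol and the barrier at ωB97M-V/def2-TZVP 43.3 kcal/mol: 0.7 kcal/mol apart, within the allowance; without the median added the miss is 3.4 kcal/mol; this step is one of the 125 steps counted.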